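Consider one case at its reactant end, where the two partners stand with all their bonds as drawn on the left of the reaction. The reaction is `FC(F)C[C:6]#[CH:5].C1CO[BH:7]O1>>FC(F)C/[CH:6]=[CH:5]/[B:7]1OCCO1`. On the left, C5 and C6 are the two carbons of a terminal triple bond: C5 carries one hydrogen, and C6 carries a chain made of a methylene group and a difluoromethyl group. The two fluorine atoms are attached to the end carbon of that chain, and no bond to them changes in the drawing. The second molecule is a five-membered ring of one boron, two oxygens and two carbons, and its boron atom, B7, carries a single hydrogen, H7. On the right, B7 is attached to C5, the former H7 is attached to C6, and C5 and C6 are joined by a double bond. The boron ring and the carbon chain lie on opposite sides of that double bond as drawn. The drawn change therefore comes to three bonds: C5-B7 forms, C6-H7 forms and B7-H7 breaks.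

The step drawn here, read from left to right, is a hydroboration of an alkyne by a free monomeric borane, boron and hydrogen adding to one side over four centres.

Two conventions apply to all that comes next. Unless the sentence names something else, read every energy as electronic energy at B3LYP-D3(BJ)/def2-SVP in the gas phase and every barrier as measured from the complex of the two partners, and the bond orders are of Wiberg's kind, in the IAO basis. The atoms to watch are B7, C5, C6 and H7, and once 1% of the stretch of the path in which the bonds change lies behind, the electronic energy at B3LYP-D3(BJ)/def2-SVP in the gas phase has come to 21.8 kcal/mol above the complex of the two partners; C5-B7 measures 2.32 Å (bond order 0.14), C6-H7 measures 2.35 Å (0.00), B7-H7 measures 1.20 Å (0.93).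

The drawing says which bonds change; it gives no energy and no distance. Where along the stretch of changing bonds does the transition state lie? The transition state is reached at 42% of the stretch of the path in which the bonds change. How high is that summit? The calculation puts the climb at a 41.1 kcal/mol barrier in electronic energy above the complex of the two partners at B3LYP-D3(BJ)/def2-SVP in the gas phase, beside a 40.2 kcal/mol barrier in electronic energy above the complex of the two partners at ωB97M-V/def2-TZVP//B3LYP-D3(BJ)/def2-SVP in the gas phase. How far have the drawn bond changes come at that summit? Judged by how far the bond changes have come at the transition state, 34% on average (under 40% early, over 60% late), the transition state is early; the per cent of the stretch says where it lies on the way, which is another measure. For the pair C5-B7 and C6-H7, at the transition state, C6-H7 is less advanced than C5-B7. The path has a single stage.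

On the other side of the transition state, which atom holds H7, B7 or C6? Once 75% of the stretch of the path in which the bonds change lies behind, the electronic energy at B3LYP-D3(BJ)/def2-SVP in the gas phase has come to 7.7 kcal/mol above the complex of the two partners; C5-B7 measures 1.54 Å (bond order 0.91), C6-H7 measures 1.13 Å (0.80), B7-H7 measures 1.69 Å (0.12).

At 75% of that stretch the path is not yet at its end: the energy there lies 52.0 kcal/mol above the minimum at the product end of the path. The calculation finds a reaction energy of -44.3 kcal/mol in electronic energy between the minima at the two ends of the path at B3LYP-D3(BJ)/def2-SVP in the gas phase.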